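Notes to self on `C[B:2](C)[C@H:7]1[CH:5]=[CH:9][CH:8]=[C:3]1c1ccoc1>>C[B:2](C)[C@@:3]1(c2ccoc2)[CH:7]=[CH:5][CH:9]=[CH:8]1`: B2-C3 has to be made and B2-C7 has to be broken, one bond of each kind.

The step drawn here, read from left to right, is a [1,5]-sigmatropic shift of a boryl group around a cyclopentadiene ring.

Start with the reactant, `C[B:2](C)[C@H:7]1[CH:5]=[CH:9][CH:8]=[C:3]1c1ccoc1`. Its ring has five carbons, running C7, C5, C9, C8, C3 and back to C7, which makes C3 and C7 ring neighbours. C7 is the saturated ring carbon: it carries one hydrogen and the boryl group, which is boron B2 with two methyl groups on it. The ring double bonds as drawn are C9-C5 and C3-C8, joined through the single bond C8-C9. C3 is one end of that diene and has no hydrogen. Its substituent is a furan ring, attached through a beta carbon, one atom removed from the furan oxygen. C5, C9 and C8 each carry one hydrogen. No atom in either structure has a formal charge.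

The ring bonds change in the same step as the two boron bonds. C7-C5 rises to a double bond and C8-C9 rises to a double bond, while C3-C8 drops to a single bond and C9-C5 drops to a single bond. No bond of the furan ring or of the methyl groups changes, and boron has three bonds on each side of the arrow: two to methyl carbons, one to a ring carbon.

The product is `C[B:2](C)[C@@:3]1(c2ccoc2)[CH:7]=[CH:5][CH:9]=[CH:8]1`. Its saturated ring carbon is now C3, carrying the boryl group and the furan ring, and C7 keeps its hydrogen as its one substituent.

Geometries from B3LYP-D3(BJ)/def2-SVP; on them electronic energies in the gas phase, barriers from the reactant at its lowest located minimum.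

This step's barrier reads 10.9 kcal/mol at B3LYP/def2-SVP and 10.0 kcal/mol at B3LYP-D3(BJ)/def2-SVP, a move by -0.9 kcal/mol.

Among the 38 steps of its class computed alike the median move is +0.1 kcal/mol; between -0.9 kcal/mol and +0.8 kcal/mol lie eight of ten: this step lies at the lower edge of that span.

A small median move, +0.1 kcal/mol: what counts on a next step of this class computed alike is the allowance, 1.0 kcal/mol around the barrier at B3LYP/def2-SVP with the median added: it held in eight of ten or more of these steps.

For this step the sum is 11.0 kcal/mol and the barrier at B3LYP-D3(BJ)/def2-SVP 10.0 kcal/mol: 1.0 kcal/mol apart, within the allowance; with nothing added the two barriers lie 0.9 kcal/mol apart; this step is itself among the 38 steps counted.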